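Which atoms react when ethyl azide meets this cyano compound, and what comes out of it?

Start from the drawing: `CC[N:2]=[N+:7]=[N-:1].C1COC([C:6]#[N:3])O1>>CC[n:2]1[n:7][n:1][n:3][c:6]1C1OCCO1`. As drawn, from left to right, this step is a 1,3-dipolar cycloaddition of an organic azide to a cyano group.

On the left stand two molecules. One is ethyl azide, a chain of three nitrogens. N2 carries the ethyl group and is double-bonded to N7, which is double-bonded to the end atom N1. N7 bears a formal positive charge and N1 a formal negative one. The other molecule is a saturated five-membered ring holding two oxygen atoms. The ring carbon between those oxygens carries the cyano group, with C6 attached to it and N3 at the far end of the triple bond C6-N3.

On the right stands one molecule, with no formal charges. Two bonds form: N2-C6 joins the ethyl-bearing nitrogen of the azide to the cyano carbon, and N1-N3 joins the end nitrogen of the azide to the cyano nitrogen. The new ring has five atoms, four nitrogens and one carbon: N2, N7, N1, N3 and C6. None of the bonds between labelled atoms is gone outright. C6-N3, triple on the left, is a ring bond on the right, and N2-N7 and N7-N1, double on the left, are ring bonds there as well.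

For both reaction energies the reactant side's energy is taken off the product side's: a difference between the separate, relaxed molecules of the two sides; the geometries, the harmonic frequencies and the energies all come from one level, B3LYP-D3(BJ)/def2-SVP in the gas phase; throughout this class two molecules become one. A correction of +4.4 kcal/mol leads from this step's reaction energy of -37.1 kcal/mol in electronic energy to -32.7 kcal/mol with zero-point energy. Zero-point energy is what vibrations hold even at absolute zero, and the correction is its change from the reactant side to the product side; one molecule made from two has more vibrations than the two had together. Over all 30,156 computed steps in which two molecules become one, whatever their class, none larger than 28 non-hydrogen atoms, +4.5 kcal/mol is the median correction, and from +3.4 kcal/mol to +5.6 kcal/mol lie four in five; for a step whose class is not counted, that gives the rule by the count of molecules: electronic reaction energy plus 4.5 kcal/mol, margin 1.1 kcal/mol. That margin comes from the classes counted, most of them cycloadditions, and holds less often outside them. In this class by itself 31 steps are counted: a median correction of +4.0 kcal/mol, with four in five from +3.8 kcal/mol to +4.3 kcal/mol; the step told here stands over that range. With the class known, add 4.0 kcal/mol to a further step's electronic reaction energy to get the one with zero-point energy, with a margin of 0.3 kcal/mol, that range's farthest reach from its median, which covers at least four in five of the counted steps; such a margin covers the correction alone and says nothing of how accurate either reaction energy is. Here the rule by the count of molecules yields -32.6 kcal/mol and the calculation -32.7 kcal/mol: a gap of 0.1 kcal/mol, inside that rule's margin of 1.1 kcal/mol. The class's rule yields -37.1 kcal/mol plus 4.0 kcal/mol, that is -33.1 kcal/mol, and leaves 0.4 kcal/mol to the computed -32.7 kcal/mol: outside the class's margin of 0.3 kcal/mol; here the rule by the count of molecules comes nearer.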